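Start with the groups at the reacting atoms, as this drawing has them: `[CH:8]#[N+:3][O-:2].C/[CH:4]=[N:5]/c1ccccc1>>C[C@@H:4]1[O:2][N:3]=[CH:8][N:5]1c1ccccc1`. As drawn, from left to right, this step is a 1,3-dipolar cycloaddition of a nitrile oxide to an imine. What sits on the reacting atoms of the nitrile oxide? C8 carries one hydrogen and a triple bond to N3, and N3 is also bonded to O2, with a formal positive charge on N3 and a formal negative charge on O2. And the imine? Its C4 bears a methyl group and a hydrogen, and its double bond runs to N5, which carries a phenyl ring. Now look at the right-hand side. What is the product? It is one molecule, a ring of five atoms that runs from C4 to O2, N3, C8, N5 and back to C4. Which bonds are new? You find two: C8-N5 forms, joining the carbon of the nitrile oxide to the imine nitrogen, and O2-C4 forms, joining the oxygen of the nitrile oxide to the imine carbon. Which bonds are gone? None breaks: C8-N3 drops to a double bond, and N5-C4 drops to a single bond. The product is drawn with no formal charges on N3 and O2. C4 now has four different neighbours, the methyl carbon, a hydrogen, O2 and N5, and the drawing gives it one definite configuration. By reaction energy is meant the difference between the separate, relaxed molecules of the two sides; both levels are run on one set of geometries, from B3LYP-D3(BJ)/def2-SVP; electronic energies in the gas phase are used throughout. This step's reaction energy reads -41.1 kcal/mol at B3LYP-D3(BJ)/def2-SVP and -44.6 kcal/mol at ωB97M-V/def2-TZVP: a shift of -3.5 kcal/mol. In this class, with 74 steps counted, the median shift is -4.7 kcal/mol, with eight of ten between -6.1 kcal/mol and -3.9 kcal/mol; this step is among those counted and lies over that span. With a further step of this class in hand, take 4.7 kcal/mol off its reaction energy at B3LYP-D3(BJ)/def2-SVP to estimate the one at ωB97M-V/def2-TZVP, usually to within 1.4 kcal/mol (how far the span above reaches from its median); the margin is on the shift between the two levels alone, not on how accurate either level is. For this step the rule yields -41.1 kcal/mol less 4.7 kcal/mol, that is -45.8 kcal/mol; at ωB97M-V/def2-TZVP the calculation gives -44.6 kcal/mol; the difference, 1.2 kcal/mol, is inside the margin; a step beyond the span's end nearer the median can still lie inside the margin, which is the span's longer side.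

How often such an estimate holds was counted on some computed cases of the class; for further cases it may hold less often.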